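Good morning, everyone. Start at the reactant end of the path, with every bond of the two partners as drawn. On the left you have `CC[N+:4](=[CH2:7])[O-:5]`, and beside it `CCC(=O)/[CH:2]=[CH:3]/C`. Write the whole step down so that you can keep it in view: `CC[N+:4](=[CH2:7])[O-:5].CCC(=O)/[CH:2]=[CH:3]/C>>CCC(=O)[C@H:2]1[O:5][N:4](CC)[CH2:7][C@@H:3]1C`. The step drawn here, read from left to right, is a 1,3-dipolar cycloaddition of a nitrone to an alkene.

Take the first partner. N4 carries a positive formal charge and an ethyl group. It is joined to C7, a methylene end, by a double bond and to O5 by a single bond, and O5 carries the negative formal charge. Now the second partner. C2 and C3 share a double bond; C2 bears the propanoyl group, and C3 bears a methyl group.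

Read the right-hand side of the reaction next, and you can name the changes yourself. Two bonds form: C7-C3 and O5-C2. C7-N4 drops to a single bond, and C3-C2 drops to a single bond. The drawn product holds a five-membered ring, and you can walk round it: C2, O5, N4, C7, C3, and back to C2. The ethyl group stays on N4, the propanoyl group on C2 and the methyl group on C3. The path you are about to follow runs through a transition state that is endo, with the carbonyl of the propanoyl group s-cis to the reacting C3-C2 double bond.

You need two conventions for the walk. What follows is electronic energy at B3LYP-D3(BJ)/def2-SVP in the gas phase, with each barrier counted from the complex of the two partners, wherever nothing else is named. The bond orders are of Wiberg's kind, in the IAO basis.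

Now keep your eyes on two pairs of atoms: C7 with C3, and O5 with C2. Once 3% of the stretch of the path in which the bonds change lies behind, the electronic energy at B3LYP-D3(BJ)/def2-SVP in the gas phase has come to 5.0 kcal/mol above the complex of the two partners; C7-C3 measures 2.63 Å (bond order 0.08), O5-C2 measures 2.60 Å (0.05).

How high is the top of the path? The climb comes out as a barrier of 12.8 kcal/mol above the complex of the two partners, in electronic energy at B3LYP-D3(BJ)/def2-SVP in the gas phase. Beside it stands a barrier of 17.3 kcal/mol above the complex of the two partners, in electronic energy at ωB97M-V/def2-TZVP//B3LYP-D3(BJ)/def2-SVP in the gas phase.

Where does the transition state lie? The transition state is reached at 42% of the stretch of the path in which the bonds change. And is that early or late, judged by the bonds themselves? At the transition state the two forming bonds stand, on average, at 38% of their change in bond order; under 40% counts as early and over 60% as late, so it is early; the per cent of the stretch measures something else, the place on the way.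

Which of the two new bonds has come further there? C7-C3 is further along than O5-C2 at the transition state. Do C7-C3 and O5-C2 change together, or one after the other? Along the path O5-C2 lags behind C7-C3. In the calculation, C7-C3 is half changed at 42% of the stretch of the path in which the bonds change, and O5-C2 is half changed at 67% of that stretch. The path has a single stage.

Now return to the same pairs, C7 with C3 and O5 with C2, on the other side of the transition state. Once 77% of the stretch of the path in which the bonds change lies behind, the electronic energy at B3LYP-D3(BJ)/def2-SVP in the gas phase has come to 2.9 kcal/mol above the complex of the two partners; C7-C3 measures 1.61 Å (bond order 0.89), O5-C2 measures 1.91 Å (0.58).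

The path goes on beyond the point at 77% of that stretch: the energy there is still 19.1 kcal/mol above the minimum at the product end of the path. The calculation gives a reaction energy that comes to -16.2 kcal/mol between the minima at the two ends of the path, in electronic energy at B3LYP-D3(BJ)/def2-SVP in the gas phase.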